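Read as drawn, the step `C=[CH:8][CH:6]=[C:7]=O>>C=[C:8]=[CH:6][CH:7]=O` involves one open chain of four carbons capped by an oxygen, and no second molecule. In the structure on the left, C8 bears a methylene end through a double bond, carries the hydrogen H8 and is joined by a single bond to C6. C6 has one hydrogen of its own and a double bond to C7. C7 bears no hydrogen and has two double bonds, one to C6 and one to the oxygen. In the structure on the right, the former H8 sits on C7, which keeps its double bond to the oxygen and is joined by a single bond to C6. C8 now stands between two double bonds, one to the methylene end and one to C6.

The hydrogen thus travels between two carbons that are both bonded to C6. C7-H8 forms and C8-H8 breaks. C6-C8 gains double-bond character, and C6-C7 drops to a single bond. At the transition state the reacting atoms form a ring of four atoms: C8, C6, C7 and H8.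

The forecaster reasoned that a hydrogen bridging two carbons with a third between them could not overlap well with both at once. A transition state of that kind should be strained, and the forecaster argued that the conjugation of the reactant would be partly disrupted there. It expected no strong pull from the product to ease the barrier. The forecaster concluded that these points would all add to the barrier. The forecaster reasoned that reactant and product were of roughly similar stability, so the transition state should lie near the middle of the path. The forecaster thought that the two carbons would start far apart. It reasoned that the bond from C8 to H8 would have to stretch considerably before H8 could begin bonding to C7, so the breaking of C8-H8 should lead and the forming of C7-H8 should trail. The forecaster expected one concerted process with a single saddle and a single stage.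

Along the path, the atom to watch is H8, with its distances to C7 and C8 and the bond orders that go with them. Throughout what comes next, energies are given in electronic energy at B3LYP-D3(BJ)/def2-SVP in the gas phase, unless something else is named, and a barrier is counted from the minimum at the reactant end of the path. Bond orders are Wiberg bond orders in the IAO basis. In the calculation, 9% into the stretch of the path in which the bonds change, the electronic energy at B3LYP-D3(BJ)/def2-SVP in the gas phase stands at 37.9 kcal/mol above the minimum at the reactant end of the path; C7-H8 is 1.85 Å long (bond order 0.05), C8-H8 is 1.13 Å long (0.87).

Which place on the path carries the maximum of the energy? The transition state lies at 55% of the stretch of the path in which the bonds change. The blind forecast that the transition state would be central holds: judged by how far the bond changes have come, the transition state is central.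

How high does that saddle point stand? The calculation finds a barrier of 67.0 kcal/mol in electronic energy above the minimum at the reactant end of the path at B3LYP-D3(BJ)/def2-SVP in the gas phase. Beside it stands a barrier of 70.4 kcal/mol in electronic energy above the minimum at the reactant end of the path at ωB97M-V/def2-TZVP//B3LYP-D3(BJ)/def2-SVP in the gas phase. Regarding the height of the climb, the blind forecast of 65.0 kcal/mol for the barrier in electronic energy above the minimum at the reactant end of the path at B3LYP-D3(BJ)/def2-SVP in the gas phase was 2.0 kcal/mol too low, which counts as a hit.

Do the two bonds to H8 change together or one after the other? Along the stretch, C7-H8 is half changed at 55% of the stretch of the path in which the bonds change, and C8-H8 is half changed at 50% of that stretch. On the sequence of these two bonds, the blind forecast that C8-H8 would change before C7-H8 along the path stays open: the calculation does not settle it. And the overall form of the path? The forecast that the path would run in one stage holds: the path has a single stage.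

Past the saddle point, the same distances and bond orders of H8 are again the things to read. Next, 72% into the stretch of the path in which the bonds change, the electronic energy at B3LYP-D3(BJ)/def2-SVP in the gas phase stands at 61.2 kcal/mol above the minimum at the reactant end of the path; C7-H8 is 1.25 Å long (bond order 0.68), C8-H8 is 1.66 Å long (0.17).

The point at 72% of that stretch is not the path's end: its energy stands 49.1 kcal/mol above the minimum at the product end of the path. The calculation gives a 12.1 kcal/mol reaction energy in electronic energy between the minima at the two ends of the path at B3LYP-D3(BJ)/def2-SVP in the gas phase. At this level, the product lies further above the reactant than the forecaster's guess of roughly similar stability suggested.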